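Read the reactant `CCO/[CH:6]=[CH:4]/[O:7][CH2:3]/[CH:2]=[CH:1]\C` from the middle outward. O7 joins two carbon chains. On one side it is bonded to C4, which is doubly bonded to C6, and C6 bears an ethoxy group. On the other side it is bonded to the methylene carbon C3, which is followed by the double bond between C2 and C1, and C1 bears a methyl group.

Which bonds must change to reach `CCO[C@H:6]([C@@H:1](C)[CH:2]=[CH2:3])[CH:4]=[O:7]`? C6-C1 forms and O7-C3 breaks. C4-O7 rises to a double bond, which gives the aldehyde, and C3-C2 rises to a double bond, which gives the vinyl group. C6-C4 drops to a single bond, and C2-C1 drops to a single bond. The ethoxy group stays on C6 and the methyl group stays on C1, and both carbons become stereocentres in the product.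

What shape do the reacting atoms take at the saddle point? They form a ring of six atoms, in a boat arrangement. The saddle point and the minima on both sides were optimised at B3LYP-D3(BJ)/def2-SVP in the gas phase; every other level enters as a single point on those geometries.

How high is the barrier, and how far does the number differ from level to level? A convention comes before any number: energies are given in electronic energy at B3LYP-D3(BJ)/def2-SVP in the gas phase, unless something else is named, and a barrier is counted from the reactant at its lowest located minimum. The geometry's own level yields a barrier in electronic energy above the reactant at its lowest located minimum at B3LYP-D3(BJ)/def2-SVP in the gas phase that comes to 27.3 kcal/mol.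

What do the other three levels give? One of them returns a barrier in electronic energy above the reactant at its lowest located minimum at M06-2X/6-31G(d)//B3LYP-D3(BJ)/def2-SVP in the gas phase that comes to 36.7 kcal/mol. The next one returns a barrier in electronic energy above the reactant at its lowest located minimum at PBE0-D3(BJ)/def2-TZVP//B3LYP-D3(BJ)/def2-SVP in the gas phase that comes to 30.3 kcal/mol. For the remaining one the calculation finds a barrier in electronic energy above the reactant at its lowest located minimum at ωB97X-D/def2-SVP//B3LYP-D3(BJ)/def2-SVP in the gas phase that comes to 35.7 kcal/mol.

And the energy of the step as a whole? The geometry's own level has a reaction energy in electronic energy between the separate, relaxed molecules of the two sides at B3LYP-D3(BJ)/def2-SVP in the gas phase that comes to -15.9 kcal/mol. The single points supply a reaction energy in electronic energy between the separate, relaxed molecules of the two sides at M06-2X/6-31G(d)//B3LYP-D3(BJ)/def2-SVP in the gas phase that comes to -16.7 kcal/mol. Next stands a reaction energy in electronic energy between the separate, relaxed molecules of the two sides at PBE0-D3(BJ)/def2-TZVP//B3LYP-D3(BJ)/def2-SVP in the gas phase that comes to -15.8 kcal/mol. Then comes a reaction energy in electronic energy between the separate, relaxed molecules of the two sides at ωB97X-D/def2-SVP//B3LYP-D3(BJ)/def2-SVP in the gas phase that comes to -18.1 kcal/mol.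

What remains is the distance of each barrier from that of the geometry's own level, in the same order of levels. Set against B3LYP-D3(BJ)/def2-SVP, M06-2X/6-31G(d)//B3LYP-D3(BJ)/def2-SVP raises the barrier, counted from the reactant at its lowest located minimum, by 9.4 kcal/mol, both in electronic energy in the gas phase. Set against B3LYP-D3(BJ)/def2-SVP, PBE0-D3(BJ)/def2-TZVP//B3LYP-D3(BJ)/def2-SVP raises the barrier, counted from the reactant at its lowest located minimum, by 3.0 kcal/mol, both in electronic energy in the gas phase. Set against B3LYP-D3(BJ)/def2-SVP, ωB97X-D/def2-SVP//B3LYP-D3(BJ)/def2-SVP raises the barrier, counted from the reactant at its lowest located minimum, by 8.4 kcal/mol, both in electronic energy in the gas phase.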